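Which bonds have to be made and broken in `O=[C:3]1[O:6][CH2:8][CH:2]=[CH:5][C@H:4]1c1ccccn1>>O=[C:3]=[O:6].c1ccc(/[CH:4]=[CH:5]\[CH:2]=[CH2:8])nc1`?

As drawn, from left to right, this step is a retro-hetero-Diels-Alder loss of carbon dioxide from a 3,6-dihydro-2-pyranone to a diene.

Two bonds break: C4-C3 and C8-O6. No bond forms between atoms that are unbonded in the reactant; the other changes lie in the order of bonds already present. C4-C5, C2-C8 and O6-C3 each rise to a double bond, and C5-C2 drops to a single bond.

What stands at these atoms in the reactant? The molecule has a six-membered ring made up of C3, O6, C8, C2, C5 and C4. C3 is the carbonyl carbon of a cyclic ester: it carries the exocyclic oxygen and is bonded to the ring oxygen O6 and to C4. O6 links C3 to C8, a methylene carbon. C8 is bonded to C2, and C2 and C5 are the two carbons of the ring's one double bond, each with one hydrogen. C5 is bonded to C4.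

What lies beyond the ring? C4 bears one hydrogen and a pyridine ring, joined through the carbon next to the pyridine nitrogen. C4 is the stereocentre of the reactant, drawn with a defined configuration. C2, C5 and C8 carry hydrogens alone.

What is new in the products? Carbon dioxide holds C3 between two oxygens, O6 being one of them. The open chain from C4 to C8 is a conjugated diene with a terminal methylene at C8 and the pyridine ring on C4, drawn cis to C2 across C4-C5. The stereocentre is gone.

On geometries from B3LYP-D3(BJ)/def2-SVP throughout: electronic energies in the gas phase, with barriers from the reactant at its lowest located minimum.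

The barrier of this step: 41.5 kcal/mol at B3LYP/def2-SVP; 40.4 kcal/mol at B3LYP-D3(BJ)/def2-SVP; the move, -1.1 kcal/mol.

Eight of ten of the 476 steps of its class computed alike show a move between -1.7 kcal/mol and -0.1 kcal/mol, with a median of -1.0 kcal/mol: this step lies inside that span.

A next step of this class computed alike: its barrier at B3LYP/def2-SVP plus the class's median, give or take 0.9 kcal/mol, is what to expect at B3LYP-D3(BJ)/def2-SVP: it held in eight of ten or more of these steps.

Held against this step: the sum, 40.5 kcal/mol, lies 0.1 kcal/mol from the barrier at B3LYP-D3(BJ)/def2-SVP, 40.4 kcal/mol: inside the allowance.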